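Which bonds have to be made and broken, atom by atom, in `C[C@H:2]1[CH:1]=[C:4](c2ccccc2Cl)[CH2:5][C:3]1=[O:6]>>C/[CH:2]=[CH:1]\[C:4](c1ccccc1Cl)=[CH2:5].[C-:3]#[O+:6]`?

The step drawn here, read from left to right, is a cheletropic loss of carbon monoxide from a cyclic ketone to a diene.

What is the reactant? It is a cyclic ketone with a five-membered carbon ring. C3 is the carbonyl carbon, double-bonded to O6 and joined to C2 and C5. C2 is a stereocentre and carries a methyl group and a hydrogen. C5 is a methylene group. C1 and C4 share the ring double bond; C1 holds one hydrogen, and C4 carries an ortho-chlorophenyl group.

What leaves? C2-C3 and C5-C3 break, and C3 departs with O6 as carbon monoxide, the second product. It is drawn with a triple bond between C3 and O6, a formal negative charge on C3 and a formal positive charge on O6.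

What is new on the other side? No bond joins two atoms that were apart in the ketone. C2-C1 rises to a double bond and C4-C5 rises to a double bond, while C1-C4 drops to a single bond.

What is the organic product? It is an open-chain diene with C5 as its methylene end. Its C2-C1 double bond is drawn cis, with the methyl group and C4 on the same side, and C2 is no longer a stereocentre.

By reaction energy is meant the difference between the separate, relaxed molecules of the two sides; electronic energies in the gas phase are used throughout; both levels are run on one set of geometries, from B3LYP-D3(BJ)/def2-SVP.

This step's reaction energy reads 29.3 kcal/mol at B3LYP/def2-SVP and 30.7 kcal/mol at B3LYP-D3(BJ)/def2-SVP; that is a shift of +1.4 kcal/mol.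

Within the class, over 454 counted steps, the median shift is +3.7 kcal/mol and eight of ten fall between +2.7 kcal/mol and +4.2 kcal/mol; among those counted, this step lies under that span.

With a further step of this class in hand, the estimate of the reaction energy at B3LYP-D3(BJ)/def2-SVP is the value at B3LYP/def2-SVP plus 3.7 kcal/mol, with a margin of 1.0 kcal/mol, that span's farthest reach from its median; it is the shift's spread that the margin measures: how near either level comes to the true value is another matter.

This step by the rule: 29.3 kcal/mol plus 3.7 kcal/mol comes to 33.0 kcal/mol, where B3LYP-D3(BJ)/def2-SVP gives 30.7 kcal/mol; the difference, 2.3 kcal/mol, is outside the margin. With the geometries unchanged, a better level, ωB97M-V/def2-TZVP, gives this step a reaction energy of +26.2 kcal/mol.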